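What does it take to close a new ring across a carbonyl group, and does the closure come in one passage or with a stop on the way? The step in question is `C1COC([C:5]#[N+:4][S-:3])O1.C1C[C:2](=[O:9])C1>>C1C[C:2]2(C1)[S:3][N:4]=[C:5](C1OCCO1)[O:9]2`. As drawn, from left to right, this step is a 1,3-dipolar cycloaddition of a nitrile sulfide to a carbonyl group. Partner A is `[S-:3][N+:4]#[C:5]C1OCCO1`, which bears S3, N4 and C5, and partner B is `[O:9]=[C:2]1CCC1`, which bears C2 and O9.

Read the drawing. Partner A carries a five-membered ring with two oxygen atoms. That ring stands on C5, the carbon end of the chain through N4 to S3. Partner B is a ring of four carbon atoms with one carbonyl group, whose carbon is C2 and whose oxygen is O9. Two bonds form: C5-O9 and S3-C2. As drawn, C5-N4 goes from a triple to a double bond, and O9-C2 drops to a single bond. In the product `C1C[C:2]2(C1)[O:9][C:5](C1OCCO1)=[N:4][S:3]2`, C2 belongs both to the old carbon ring and to a new ring through S3, N4, C5 and O9.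

What has to be known now is the shape of the saddle point. The optimised structure has lengths of 1.95 Å for C5-O9 and 2.54 Å for S3-C2 at the transition state. The distances in the finished ring are a C5-O9 distance of 1.36 Å at the product end of the path and an S3-C2 distance of 1.87 Å. For a measure of bond change, by bond order is meant the Wiberg bond order in the IAO basis, by charge the IAO charge, at B3LYP-D3(BJ)/def2-SVP. How far has each new bond come? C5-O9 has made 30% of its change in bond order at the transition state, and S3-C2 has made 40% of its change in bond order. And the two bonds that lose order? The saddle point has C5-N4 with a bond order of 2.24 and O9-C2 with a bond order of 1.51. Where does this place the saddle point on the path? In the calculation, this is an early transition state. Is there a stop on the way? The path runs in one stage, with a synchronicity of 0.87 at the transition state.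

Energies come next, and unless something else is named, an energy here is an electronic energy at ωB97X-D/def2-TZVP on geometries from B3LYP-D3(BJ)/def2-SVP in the gas phase and a barrier is counted from the complex of the two partners.

Which partner gives electrons? Partner A has given up 0.12 e of charge at the transition state, and partner B has taken up 0.12 e of charge at the transition state. On the orbital side, the gap from the HOMO of partner A to the LUMO of partner B at B3LYP-D3(BJ)/def2-SVP, 5.3 eV, is smaller than the gap from the HOMO of partner B to the LUMO of partner A at B3LYP-D3(BJ)/def2-SVP, 6.1 eV.

What does it cost to bend each partner into shape? The electronic distortion energy of partner A at B3LYP-D3(BJ)/def2-SVP in the gas phase, 20.2 kcal/mol, is larger than that of partner B, 9.6 kcal/mol. Against that cost stands an electronic interaction energy of -27.8 kcal/mol between the two distorted partners at the transition state at B3LYP-D3(BJ)/def2-SVP in the gas phase.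

How high is the pass itself? The calculation arrives at an 18.2 kcal/mol barrier at ωB97X-D/def2-TZVP//B3LYP-D3(BJ)/def2-SVP in the gas phase, in electronic energy, above the complex of the two partners.

And where does the step end? Its end point comes with a reaction energy of -27.1 kcal/mol at ωB97X-D/def2-TZVP//B3LYP-D3(BJ)/def2-SVP in the gas phase, in electronic energy, between the minima at the two ends of the path.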